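The ring in which the bonds change has five atoms at the saddle point of the step `O=S(=O)(c1ccccc1)[CH:2]=[N+:8]=[N-:3].FC(F)[C:9]#[CH:7]>>O=S(=O)(c1ccccc1)[C@@H:2]1[N:8]=[N:3][CH:7]=[C:9]1C(F)F`: C2, N8, N3, C7 and C9. As drawn, from left to right, this step is a 1,3-dipolar cycloaddition of a diazo compound to an alkyne.

What can be read off the structures alone? C2 carries the phenylsulfonyl group and a hydrogen and is bonded to N8, which is bonded to the terminal N3. C9 carries the difluoromethyl group, and C7 carries a hydrogen. Two bonds form, C2-C9 and N3-C7. C2-N8 drops to a single bond. C9-C7, a triple bond as drawn, is a double bond in the product.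

None of this gives a height. How high is the barrier, and what separates the two sides in energy? A sceptic has to ask at once at which level these questions are answered, and how far the answer differs from one level to another. The saddle point and the minima on both sides were optimised at B3LYP-D3(BJ)/def2-SVP; each other level below is a single-point energy on those structures.

What follows is electronic energy at B3LYP-D3(BJ)/def2-SVP in the gas phase wherever nothing else is named, with each barrier counted from the separated molecules. The calculation gives an 8.0 kcal/mol barrier in electronic energy above the separated molecules at B3LYP-D3(BJ)/def2-SVP in the gas phase. For the whole step it has a -61.5 kcal/mol reaction energy in electronic energy between the separate, relaxed molecules of the two sides at B3LYP-D3(BJ)/def2-SVP in the gas phase.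

What has to be known next is what a change of basis set alone does. The new basis set brings a 12.8 kcal/mol barrier in electronic energy above the separated molecules at B3LYP-D3(BJ)/def2-TZVP//B3LYP-D3(BJ)/def2-SVP in the gas phase. Across the step there stands a -52.5 kcal/mol reaction energy in electronic energy between the separate, relaxed molecules of the two sides at B3LYP-D3(BJ)/def2-TZVP//B3LYP-D3(BJ)/def2-SVP in the gas phase. Going from B3LYP-D3(BJ)/def2-SVP to B3LYP-D3(BJ)/def2-TZVP//B3LYP-D3(BJ)/def2-SVP, in electronic energy in the gas phase, raises the barrier, counted from the separated molecules, by 4.8 kcal/mol.

Now the basis set returns to the original one and the functional changes. What does PBE0-D3(BJ)/def2-SVP say? Its answer for the saddle point is an 8.2 kcal/mol barrier in electronic energy above the separated molecules at PBE0-D3(BJ)/def2-SVP//B3LYP-D3(BJ)/def2-SVP in the gas phase. The two ends of the step are separated by a -69.3 kcal/mol reaction energy in electronic energy between the separate, relaxed molecules of the two sides at PBE0-D3(BJ)/def2-SVP//B3LYP-D3(BJ)/def2-SVP in the gas phase. Going from B3LYP-D3(BJ)/def2-SVP to PBE0-D3(BJ)/def2-SVP//B3LYP-D3(BJ)/def2-SVP, in electronic energy in the gas phase, moves the barrier, counted from the separated molecules, by 0.2 kcal/mol, which counts as about the same.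

And ωB97X-D/def2-SVP? On the same structures one finds a 12.2 kcal/mol barrier in electronic energy above the separated molecules at ωB97X-D/def2-SVP//B3LYP-D3(BJ)/def2-SVP in the gas phase. For the step as a whole it yields a -65.7 kcal/mol reaction energy in electronic energy between the separate, relaxed molecules of the two sides at ωB97X-D/def2-SVP//B3LYP-D3(BJ)/def2-SVP in the gas phase. Going from B3LYP-D3(BJ)/def2-SVP to ωB97X-D/def2-SVP//B3LYP-D3(BJ)/def2-SVP, in electronic energy in the gas phase, raises the barrier, counted from the separated molecules, by 4.2 kcal/mol.

One level remains to be asked. For the saddle point it returns a 16.7 kcal/mol barrier in electronic energy above the separated molecules at B3LYP/6-31G(d)//B3LYP-D3(BJ)/def2-SVP in the gas phase. Its figure for the step is a -54.8 kcal/mol reaction energy in electronic energy between the separate, relaxed molecules of the two sides at B3LYP/6-31G(d)//B3LYP-D3(BJ)/def2-SVP in the gas phase. Going from B3LYP-D3(BJ)/def2-SVP to B3LYP/6-31G(d)//B3LYP-D3(BJ)/def2-SVP, in electronic energy in the gas phase, raises the barrier, counted from the separated molecules, by 8.7 kcal/mol.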